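`[N-:9]=[N+:1]=[O:7].C[C:3]#[C:4]c1cccc(F)c1`

Question: which bonds change when the two molecules on the left of this step become the one molecule on the right? C3 of the alkyne carries a methyl group and C4 carries a phenyl ring with one fluorine meta to the alkyne, while the terminal atoms O7 and N9 of the other molecule carry no group at all, in the step drawn as `[N-:9]=[N+:1]=[O:7].C[C:3]#[C:4]c1cccc(F)c1>>C[c:3]1[o:7][n:1][n:9][c:4]1-c1cccc(F)c1`. As drawn, from left to right, this step is a 1,3-dipolar cycloaddition of nitrous oxide to an alkyne. One reactant, `[N-:9]=[N+:1]=[O:7]`, is a chain of three atoms, N9, N1 and O7, joined by two drawn double bonds, with a formal negative charge on N9 and a formal positive charge on N1. The other reactant, `C[C:3]#[C:4]c1cccc(F)c1`, is an internal alkyne whose triple bond joins C3 and C4. The product, `C[c:3]1[o:7][n:1][n:9][c:4]1-c1cccc(F)c1`, is one neutral molecule built on a five-membered ring of one oxygen, two nitrogens and two carbons. Two bonds form: O7-C3 joins the oxygen end of the chain to the methyl-bearing carbon, and N9-C4 joins the nitrogen end to the aryl-bearing carbon. Gone on the product side are the triple bond between C3 and C4, the two double bonds of the chain as drawn, and both formal charges. Those three atom pairs are ring bonds in the product, and nothing in the drawing splits off. Geometries, harmonic frequencies and energies are all computed at B3LYP-D3(BJ)/def2-SVP in the gas phase; in this class two molecules become one; the two reaction energies told here are taken between the separate, relaxed molecules of the two sides, as the product side's energy less the reactant side's; 298.15 K, every species an ideal gas at 1 atm. The correction of this step is +16.1 kcal/mol: its reaction energy is -44.2 kcal/mol in electronic energy and -28.1 kcal/mol in free energy. +14.1 kcal/mol is the entropy term by itself: two freely moving molecules have become one, which trades translation and rotation for vibration; the rest of the correction, +2.0 kcal/mol, is zero-point energy and thermal enthalpy. Taking every class together, over 22,021 computed steps in which two molecules become one, none larger than 28 non-hydrogen atoms, around a median of +18.1 kcal/mol, four in five of the corrections lie from +16.1 kcal/mol to +19.7 kcal/mol; for a similar step of a class not counted here: add 18.1 kcal/mol to its electronic reaction energy; margin 2.0 kcal/mol. That count is mostly of cycloadditions, though, and a whole class of any kind can lie outside its margin, often at about 15 kcal/mol. For the 56 steps counted in this class alone the correction has a median of +15.6 kcal/mol and spans +14.5 kcal/mol to +16.6 kcal/mol in four cases of five; this step's own correction lies inside that range. The reaction energy in free energy of a further step of this class is estimated by its electronic reaction energy plus 15.6 kcal/mol, the margin being 1.1 kcal/mol, as far as that range reaches from the median; such a margin covers the correction alone and says nothing of how accurate either reaction energy is. On this step the coarser rule gives -26.1 kcal/mol against -28.1 kcal/mol computed: 2.0 kcal/mol apart, inside the coarser rule's margin of 2.0 kcal/mol. By the class's rule the estimate is -44.2 kcal/mol plus 15.6 kcal/mol, or -28.6 kcal/mol: a gap of 0.5 kcal/mol to the computed -28.1 kcal/mol, inside that rule's margin of 1.1 kcal/mol; of the two the class's rule lands nearer.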